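How close can someone get to this barrier and to the look of the transition state from the drawing alone?

Let us start with what the forecaster could see, and what it could not. It could see the structures, the bonds that change, the level, the medium and the question. It could see no number of the calculation, neither an energy nor a length. Look at the same drawing first: `O=[N+]([O-])c1cccc([N:7]=[N+:6]=[N-:3])c1.C[C:1]#[CH:5]>>C[c:1]1[n:3][n:6][n:7](-c2cccc([N+](=O)[O-])c2)[cH:5]1`. As drawn, from left to right, this step is a 1,3-dipolar cycloaddition of an azide to an alkyne. Partner A is `[N-:3]=[N+:6]=[N:7]c1cccc([N+](=O)[O-])c1`, which bears N3, N6 and N7, and partner B is `[CH:5]#[C:1]C`, which bears C1 and C5.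

Read the drawing slowly with me. The azide chain runs N7, N6, N3, and N7 carries the benzene ring, whose nitro group stands meta to it. In the alkyne, C1 carries the methyl group and C5 carries the hydrogen. Two bonds form, N7-C5 and N3-C1. The drawn product holds a five-membered ring of three nitrogens and two carbons. Keep those labels in mind; every later number hangs on them.

Now follow the forecaster's reasoning before you look at any result. It reasoned that the alkyne would have to bend and the azide would have to lose its linearity, and that these demands would give the step its barrier. It thought the nitro group would help only a little. For the two forming bonds, the forecaster reasoned that the methyl group on C1 would hold N3-C1 back. It also thought that N3 would bear less of the azide's frontier density in this orientation. It expected N3-C1 to be the longer of the two at the transition state, with N7-C5 the shorter. The forecaster concluded from those lengths that the transition state would be central.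

Now let us go through what the calculation gives, one item at a time. The level is ωB97X-D/def2-TZVP//B3LYP-D3(BJ)/def2-SVP in the gas phase and the energies are given in electronic energy, unless something else is named; a barrier is counted from the separated molecules. For the step as a whole it has a reaction energy of -69.7 kcal/mol in electronic energy between the separate, relaxed molecules of the two sides at ωB97X-D/def2-TZVP//B3LYP-D3(BJ)/def2-SVP in the gas phase.

Then comes the question you asked first: how high is the pass? On the geometries optimised at B3LYP-D3(BJ)/def2-SVP, the saddle point's and those of the minima on both sides, the barrier in electronic energy above the separated molecules in the gas phase comes to 14.9 kcal/mol at B3LYP-D3(BJ)/def2-SVP, 18.1 kcal/mol at B3LYP-D3(BJ)/def2-TZVP, 19.0 kcal/mol at M06-2X/6-31G(d), 23.4 kcal/mol at M06-2X/def2-TZVP and 22.6 kcal/mol at ωB97X-D/def2-TZVP. The blind forecast of 27.0 kcal/mol for the barrier in electronic energy above the separated molecules at ωB97X-D/def2-TZVP//B3LYP-D3(BJ)/def2-SVP in the gas phase lies 4.4 kcal/mol over the calculated value.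

What does each partner pay at the saddle point? The electronic distortion energy of partner A at B3LYP-D3(BJ)/def2-SVP in the gas phase, 19.9 kcal/mol, is larger than that of partner B, 8.0 kcal/mol. Their contact brings an electronic interaction energy of -13.1 kcal/mol between the two distorted partners at the transition state at B3LYP-D3(BJ)/def2-SVP in the gas phase. For the orbitals of the separate partners, the gap from the HOMO of partner A to the LUMO of partner B at B3LYP-D3(BJ)/def2-SVP, 8.3 eV, is larger than the gap from the HOMO of partner B to the LUMO of partner A at B3LYP-D3(BJ)/def2-SVP, 4.6 eV.

Now we turn to the geometry of the saddle point itself. The optimised structure has a single imaginary frequency of 393i cm-1. Of the stretching of the two forming bonds in the imaginary mode, N7-C5 makes up 29%, and of the stretching of the two forming bonds in the imaginary mode, N3-C1 makes up 71%. Start with the bond to C5: the saddle point has N7-C5 at 2.23 Å at the transition state. The forecast of 2.18 Å for N7-C5 is 0.05 Å shorter than the calculated value and counts as a hit. For the bond to C1, the same structure has N3-C1 at 2.13 Å. The forecast of 2.28 Å for N3-C1 is 0.15 Å longer than the calculated value and counts as a hit. Set side by side, N7-C5 at the transition state, 2.23 Å, is longer than N3-C1, 2.13 Å. The forecast that N3-C1 would be the longer of the two does not hold. At the other end of the path, the ring has N7-C5 at 1.37 Å at the product end of the path and N3-C1 at 1.37 Å.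

That leaves the look of the transition state, and for it we need one more measure. Bond orders are Wiberg bond orders in the IAO basis and charges are IAO charges, at B3LYP-D3(BJ)/def2-SVP. The saddle point holds N7-C5 with a bond order of 0.26 at the transition state and N3-C1 with a bond order of 0.31. Beside them stand N6-N3 with a bond order of 2.11 and C5-C1 with a bond order of 2.52. Along the path the bonds change in one stage. N3-C1 and N7-C5 are about equally far along at the transition state, with a synchronicity of 0.95 at the transition state.

How far have the forming bonds come? N7-C5 has covered 22% of the way to its product bond order at the transition state, and N3-C1 has covered 24% of the way to its product bond order. The two forming bonds have made 23% of their change in bond order on average. The blind forecast that the transition state would be central does not hold: this is an early transition state.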